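A: The step as drawn is `C1[N:3](CC(=O)OC(C)(C)[C@@H]2CCC(C)=CC2)CCC(=O)C1.[CH3:2][Br:7]>>CC1=CC[C@H](C(C)(C)OC(C[N+:3]2([CH3:2])CCC(CC2)=O)=O)CC1.[Br-:7]`. The forecaster thought of a neutral pair giving a cation and a bromide anion.

B: What class of step is that?

A: What happens here is an SN2 attack on an alkyl halide by a tertiary amine.

B: What did the structures alone suggest about its height?

A: The forecaster reasoned that separating the two charges would be costly.

B: And the nitrogen itself?

A: The forecaster judged N3 a moderately poor nucleophile for a tertiary amine. The forecaster reasoned that the ester group on the neighbouring methylene and the ketone in the ring would each draw electron density away and raise the barrier a little.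

B: Was anything expected to work the other way?

A: The forecaster expected the large substrate to stabilise the emerging charges. It reasoned that hydrogens on the carbons next to N3 could interact with the departing bromide as well. The forecaster concluded that these effects would partly offset the costs.

B: What should the transition state look like?

A: The forecaster expected C2-Br7 to be stretched beyond its normal length. The forecaster expected N3-C2 to be fairly advanced as well. It reasoned that the deactivated nitrogen would make the transition state late.

B: Time for numbers. Where do they come from?

A: The energies and structures are those of a neural network potential named OrbMol v2. Gas-phase electronic energy is meant, counted from the two partners' complex, except where stated.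

B: How high, then?

A: The calculation arrives at a barrier of 32.8 kcal/mol. The blind guess of 20.0 kcal/mol for the barrier proved 12.8 kcal/mol too low. One starting conformer underlies the barrier.

B: And the geometry around C2 at the saddle point?

A: The optimised structure shows N3-C2-Br7 at 176° at the saddle.

B: How far have the two bonds changed there?

A: GFN2-xTB supplied the Wiberg bond orders and the charges. The saddle point carries a bond order of 0.39 for N3-C2 at the saddle point and a bond order of 0.55 for C2-Br7.

B: Does charge move between the partners?

A: The substrate has given up charge at the transition state, and the bromomethane has taken up charge at the transition state.

B: Now the bond that breaks, C2-Br7.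

A: The reactant shows C2-Br7 of length 1.94 Å in the path's first minimum, and the transition state shows C2-Br7 at 2.50 Å in the transition structure. The guess of 2.52 Å for C2-Br7 came out 0.02 Å too long.

B: And the bond that forms, N3-C2?

A: The product shows N3-C2 of length 1.50 Å in the path's last minimum, and the transition state shows N3-C2 at 1.94 Å in the transition structure. The forecast of 2.02 Å for N3-C2 lay 0.08 Å too long. The potential was built to copy ωB97M-V/def2-TZVPD.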